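The forecaster had the two structures in front of it, the list of bonds that change, the level and the medium. It saw no energy, no length and no bond order from the calculation. The drawings were all it could start from.

The step drawn here, read from left to right, is a 1,3-dipolar cycloaddition of an azomethine ylide to an alkyne.

What do the drawings show? Partner A is `[CH2-:6]/[N+:8](C)=[CH:9]/[C:5](C)=O`, which bears C5, C6, N8 and C9, and partner B is `[CH:3]#[C:7]C`, which bears C3 and C7. In partner A, N8 carries a methyl group and stands between C6, a methylene end, and C9, which bears the acetyl group through C5. In partner B, a triple bond joins C7, which carries a methyl group, to the terminal carbon C3. C9-C3 forms and C6-C7 forms. The product holds a five-membered ring.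

How high should the barrier be? The forecaster reasoned that partner B is an unactivated alkyne, with no strong electronic pairing between the partners. It expected the acetyl group to stabilise the ylide and so to add a little to the barrier. It also expected a cost from the linear alkyne, which would have to bend at both carbons. The forecaster judged the barrier from these two costs.

Which forming bond should be the shorter at the saddle point? The forecaster reasoned that C6-C7 would end on the methyl-bearing carbon C7. It expected the methyl group to shrink the accepting coefficient at that carbon (probably a mistaken premise, as in the usual picture a methyl group tilts the LUMO slightly towards the carbon that bears it), so that this bond should stay the longer one. The forecaster pictured C9-C3 as the shorter bond, reaching the terminal carbon C3.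

Where on the path should the saddle point lie? The forecaster reasoned that an unactivated alkyne and a strongly exothermic ring closure would place it early, with both forming bonds still long.

What lengths does the calculation give? For scale, the path ends with C9-C3 at 1.53 Å at the product end of the path, and the optimised saddle point has C9-C3 at 2.45 Å at the transition state. The forecast of 2.22 Å for C9-C3 was 0.23 Å too short.

The other forming bond ends as C6-C7 at 1.52 Å at the product end of the path, and the same saddle point has C6-C7 at 2.30 Å at the transition state. The forecast of 2.38 Å for C6-C7 was 0.08 Å too long, which counts as a hit. Set side by side, C9-C3 at the transition state, 2.45 Å, is longer than C6-C7, 2.30 Å. The forecast that C9-C3 would be the shorter bond does not hold.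

How far have the bonds come in that structure? The path runs in one stage. By bond order is meant the Wiberg bond order in the IAO basis, by charge the IAO charge, at B3LYP-D3(BJ)/def2-SVP. Among the bonds that the partners bring along, the calculation has a bond order of 2.57 for C3-C7 at the transition state, a bond order of 1.16 for C9-C5 and a bond order of 1.38 for C6-N8. The forming bonds stand at a bond order of 0.23 for C9-C3 and a bond order of 0.28 for C6-C7. C9-C3 has made 23% of its change in bond order, and C6-C7 has made 28% of its change in bond order. The structure has a synchronicity of 0.89 at the transition state. On average the two forming bonds stand at 25% of their change in bond order at the transition state. On the position along the path: the blind forecast that the transition state would be early holds: the saddle point is early.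

Which orbitals face each other across the gap? Partner A brings the HOMO of partner A at -5.2 eV at B3LYP-D3(BJ)/def2-SVP and the LUMO of partner A at -1.5 eV at B3LYP-D3(BJ)/def2-SVP. Partner B brings the HOMO of partner B at -7.3 eV at B3LYP-D3(BJ)/def2-SVP and the LUMO of partner B at 1.3 eV at B3LYP-D3(BJ)/def2-SVP. The gap from the HOMO of partner B to the LUMO of partner A at B3LYP-D3(BJ)/def2-SVP, 5.8 eV, is smaller than the gap from the HOMO of partner A to the LUMO of partner B at B3LYP-D3(BJ)/def2-SVP, 6.5 eV.

What does it cost to bring the partners into their shapes? Energies enter here, and unless something else is named, an energy here is an electronic energy at ωB97M-V/def2-TZVP on geometries from B3LYP-D3(BJ)/def2-SVP in the gas phase, and a barrier is counted from the complex of the two partners. The electronic distortion energy of partner A at B3LYP-D3(BJ)/def2-SVP in the gas phase, 8.5 kcal/mol, and that of partner B, 9.4 kcal/mol, are about the same. Against that cost stands an electronic interaction energy of -13.8 kcal/mol between the two distorted partners at the transition state at B3LYP-D3(BJ)/def2-SVP in the gas phase.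

What energy separates the two ends of the step? The calculation has a -61.3 kcal/mol reaction energy in electronic energy between the minima at the two ends of the path at ωB97M-V/def2-TZVP//B3LYP-D3(BJ)/def2-SVP in the gas phase.

That leaves the height of the pass. One figure is a barrier in electronic energy above the separated molecules at B3LYP-D3(BJ)/def2-SVP in the gas phase that comes to 4.2 kcal/mol. The calculation then arrives at a barrier in electronic energy above the complex of the two partners at ωB97M-V/def2-TZVP//B3LYP-D3(BJ)/def2-SVP in the gas phase that comes to 11.6 kcal/mol. The blind forecast of 15.0 kcal/mol for the barrier in electronic energy above the complex of the two partners at ωB97M-V/def2-TZVP//B3LYP-D3(BJ)/def2-SVP in the gas phase was 3.4 kcal/mol too high.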